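`C[C:7]1(C)[S:3][CH:6]=[CH:2][CH:1]=[C:9]1c1cccc(C#N)c1>>C[C:7](C)=[C:9](c1cccc(C#N)c1)/[CH:1]=[CH:2]\[CH:6]=[S:3]`

`CCC(=O)[C:9]1=[CH:1][CH:2]=[CH:6][S:3][C:7]1(C)C>>CCC(=O)[C:9](/[CH:1]=[CH:2]\[CH:6]=[S:3])=[C:7](C)C`

Each of the two reactions drawn here, read from left to right, is a six-electron ring opening of a 2H-thiopyran, in which the bond from sulfur to the saturated ring carbon breaks, to an open-chain thiocarbonyl compound with a cis middle double bond.

Both reactions start from the same six-membered ring, made up of S3, C6, C2, C1, C9 and C7. C7 is the saturated ring carbon: it carries two methyl groups and is bonded to S3 on one side and to C9 on the other. The remaining ring carbons are joined by two carbon-carbon double bonds as drawn, one between C2 and C6 and one between C9 and C1.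

The change is the same in both members. S3-C7 breaks, the ring opens, and no new bond forms between atoms that were apart. In the same step, S3-C6, C7-C9 and C1-C2 each rise to a double bond, and C2-C6 and C9-C1 each drop to a single bond.

The two members differ in one group, the one on C9. In the 3-cyanophenyl member, C9 carries a benzene ring with a cyano group at the meta position. In the propanoyl member, C9 carries a ketone carbonyl carbon with an ethyl group on its other side. C9 is neither end of the breaking bond, but it is bonded directly to C7, which is one end.

Each product is an open chain. C7, with its two methyl groups, is double-bonded to C9, which keeps its group. From C9 the chain runs through C1 and C2 to C6, which ends in a double bond to S3.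

For either member a barrier is the height above the reactant at its lowest located minimum; electronic energy and the gas phase apply to every barrier here; no structure is optimised anew for either level: the geometries are those of B3LYP-D3(BJ)/def2-SVP; which barrier is the lower is said only for gaps over 1.0 kcal/mol.

At M06-2X/def2-TZVP, the 3-cyanophenyl member has a barrier of 29.4 kcal/mol and the propanoyl member one of 30.5 kcal/mol: the 3-cyanophenyl member has the lower barrier, by 1.1 kcal/mol.

The 3-cyanophenyl member comes to a barrier of 30.8 kcal/mol at ωB97M-V/def2-TZVP, the propanoyl member to one of 31.1 kcal/mol; at 0.3 kcal/mol apart the two are too close to call.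

The barriers move by +1.4 kcal/mol for the 3-cyanophenyl member and by +0.6 kcal/mol for the propanoyl member between M06-2X/def2-TZVP and ωB97M-V/def2-TZVP: the gap (the propanoyl member's barrier less the 3-cyanophenyl member's) goes from +1.1 kcal/mol to +0.3 kcal/mol and so moves by 0.8 kcal/mol.

For the 263 pairs counted in this class, which 242 reactions make up, a barrier's move has a median size of 1.2 kcal/mol, a gap's move one of 0.2 kcal/mol, and eight of ten gaps move by no more than 0.4 kcal/mol; among the 154 pairs with a called gap at M06-2X/def2-TZVP the order is the same at ωB97M-V/def2-TZVP for 148, the other way round for none and too close to call for 6; this pair is one of those counted.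

For a further pair of this class, take the gap at M06-2X/def2-TZVP as the estimate of the gap at ωB97M-V/def2-TZVP, usually to within 0.4 kcal/mol; the barriers themselves move at least twice as far: 1.2 kcal/mol in the median against 0.2 kcal/mol; what is counted is what the change of level does to a pair's gap, not the error of either level.

Worked on this pair: a move of 0.8 kcal/mol, beyond the allowance of 0.4 kcal/mol; and the order that is called at M06-2X/def2-TZVP cannot be called at ωB97M-V/def2-TZVP.

How often such an estimate holds was counted on some computed cases of the class; for further cases it may hold less often.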